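The bonds that have to be made and broken can be read off the labelled reaction `C[C:5]1=[N+:1]([O-:8])CCC1.C/[CH:6]=[CH:4]/[N+](=O)[O-]>>C[C@:5]12CCC[N:1]1[O:8][C@@H:4]([N+](=O)[O-])[C@@H:6]2C`. Two bonds form, C5-C6 and O8-C4. C5 is the ring carbon that carries a methyl group and is double-bonded to the positively charged N1, and C6 is the alkene carbon with the methyl group. O8 is the negatively charged oxygen on N1, and C4 is the alkene carbon with the nitro group. In the drawn structures, C5-N1 drops to a single bond and C6-C4 drops to a single bond. C5 and N1 stay bonded, so the ring of the reactant is kept, and a second ring closes onto it through O8, C4 and C6.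

The step drawn here, read from left to right, is a 1,3-dipolar cycloaddition of a nitrone to an alkene.

At the saddle point of this step the reacting atoms form a ring of five atoms, and the arrangement is endo. That saddle point and the minima on both sides were optimised at B3LYP-D3(BJ)/def2-SVP; the other two levels, PBE0-D3(BJ)/def2-SVP and PBE0-D3(BJ)/def2-TZVP, are single points on those geometries. How high is the barrier of this one saddle point at each level, and how far apart do the numbers stand? And how does the energy of the whole step read at the same levels?

Throughout, energies are given in electronic energy at B3LYP-D3(BJ)/def2-SVP in the gas phase and a barrier is counted from the separated molecules, unless something else is named. One comparison keeps the basis set and exchanges the functional: going from B3LYP-D3(BJ)/def2-SVP to PBE0-D3(BJ)/def2-SVP//B3LYP-D3(BJ)/def2-SVP, in electronic energy in the gas phase, lowers the barrier, counted from the separated molecules, by 1.5 kcal/mol. The other exchanges both the functional and the basis set: going from B3LYP-D3(BJ)/def2-SVP to PBE0-D3(BJ)/def2-TZVP//B3LYP-D3(BJ)/def2-SVP, in electronic energy in the gas phase, raises the barrier, counted from the separated molecules, by 5.1 kcal/mol.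

The barriers themselves come in that same order of levels, opening with the geometry's own. With the saddle point and the minima on both sides kept as optimised at B3LYP-D3(BJ)/def2-SVP, the barrier in electronic energy above the separated molecules in the gas phase comes to 6.0 kcal/mol at B3LYP-D3(BJ)/def2-SVP, 4.5 kcal/mol at PBE0-D3(BJ)/def2-SVP and 11.1 kcal/mol at PBE0-D3(BJ)/def2-TZVP.

The energy of the whole step comes from the same structures, with the separate reactants on one side and the product `C[C@H]1[C@H]([N+](=O)[O-])ON2CCC[C@]12C` on the other. The geometry's own level gives a reaction energy of -25.6 kcal/mol at B3LYP-D3(BJ)/def2-SVP in the gas phase, in electronic energy, between the separate, relaxed molecules of the two sides. For the second level in the order, the calculation finds a reaction energy of -31.8 kcal/mol at PBE0-D3(BJ)/def2-SVP//B3LYP-D3(BJ)/def2-SVP in the gas phase, in electronic energy, between the separate, relaxed molecules of the two sides. The third level closes the series with a reaction energy of -25.5 kcal/mol at PBE0-D3(BJ)/def2-TZVP//B3LYP-D3(BJ)/def2-SVP in the gas phase, in electronic energy, between the separate, relaxed molecules of the two sides.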